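What stays the same in both reactions? The whole reacting core. Here it is, drawn for the 2-chlorophenyl member: `C/[N:5]=[CH:3]/[O:8][c:6]1ncc(-c2ccccc2Cl)cn1>>C[N:5]([CH:3]=[O:8])[c:6]1ncc(-c2ccccc2Cl)cn1`. You see a six-membered ring with two nitrogen atoms in it. C6 is the ring carbon between those two nitrogens, and it holds O8. O8 is joined to C3, a carbon with one hydrogen, and C3 is double-bonded to N5, which carries a methyl group.

What has to happen? C6-N5 forms and C6-O8 breaks, so the ring moves from oxygen to nitrogen. O8-C3 rises to a double bond, and C3-N5 drops to a single bond. In the product, N5 holds the ring, its methyl group and C3.

So what is changed? One group. In one member the ring carries a 2-chlorophenyl group, and in the other a methyl group. It stands on the ring carbon directly across from C6. That is further off: the group sits on no atom that gains or loses a bond, and next to none. Two questions are open for you now. Does a change at that position reach the barrier? Does it reach the bonds at C6 in the transition state?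

Take the barrier now. Unless something else is named, an energy here is an electronic energy at ωB97M-V/def2-TZVP on geometries from B3LYP-D3(BJ)/def2-SVP in the gas phase and a barrier is counted from the reactant at its lowest located minimum. Going from the 2-chlorophenyl member to the methyl member raises the barrier in electronic energy above the reactant at its lowest located minimum at ωB97M-V/def2-TZVP//B3LYP-D3(BJ)/def2-SVP in the gas phase by 2.1 kcal/mol, from 34.7 kcal/mol to 36.8 kcal/mol.

Next, look at each transition state. The group stands on the ring that holds C6. The bonds to ask about are the two at C6: C6-N5, the new one, and C6-O8, the old one. How long is each, and how far has each come? By bond order is meant the Wiberg bond order in the IAO basis, at B3LYP-D3(BJ)/def2-SVP. The two members are about the same in the C6-N5 distance, the C6-O8 distance, the share of its change in bond order that C6-N5 has made and the share of its change in bond order that C6-O8 has made, all at the transition state. And where on the path does the saddle point stand? The transition state is central in both members.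

Where does the step end for you? At the product you drew from the structures, with C3 now double-bonded to O8. The reaction energy in electronic energy between the reactant and the product, each at its lowest located minimum at ωB97M-V/def2-TZVP//B3LYP-D3(BJ)/def2-SVP in the gas phase for the 2-chlorophenyl member, -24.2 kcal/mol, and that for the methyl member, -23.7 kcal/mol, are about the same.

Finally, keep the barriers you have met in mind and read this pair beside them: the barrier in electronic energy above the reactant at its lowest located minimum at B3LYP-D3(BJ)/def2-SVP in the gas phase for the methyl member, 35.3 kcal/mol, is higher than that for the 2-chlorophenyl member, 33.6 kcal/mol.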